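What bonds change in the step `CC[C:4](=[O:3])/[C:8](C(F)(F)F)=[C:2](/C)[O:5][SiH:9](C)C>>CC/[C:4]([O:3][SiH:9](C)C)=[C:8](\C(F)(F)F)[C:2](C)=[O:5]`, and how high is its barrier?

Two bonds at silicon have to change: O3-Si9 forms and O5-Si9 breaks. The other four changes lie along the chain between the two oxygens. C4-C8 rises to a double bond and C2-O5 rises to a double bond. O3-C4 drops to a single bond and C8-C2 drops to a single bond.

Reading the reactant from left to right, C4 is a ketone carbon: it carries an ethyl group and is double-bonded to O3. Its neighbour C8 carries the trifluoromethyl group and is double-bonded to C2. C2 carries a methyl group and O5, and O5 carries the silicon atom Si9, which bears one hydrogen and two methyl groups. The reactant is thus a ketone at one end and a silyl enol ether at the other, with C8 as the link between them.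

The product has the same two functions with their places exchanged. C2 is now the ketone carbon, double-bonded to O5 and carrying the methyl group. C4 is now the enol ether carbon, carrying the ethyl group and O3, and Si9 sits on O3. C8 still carries the trifluoromethyl group and is now double-bonded to C4.

The step is therefore a shift of the dimethylsilyl group from one oxygen to the other, across the five atoms O5, C2, C8, C4 and O3. Each side has one carbon-oxygen double bond, one carbon-carbon double bond and one oxygen-silicon bond, and the two structures are isomers. The height of the barrier is a question for the calculation.

Energies are electronic, at B3LYP-D3(BJ)/def2-SVP; the barrier is counted from the minimum at the reactant end of the path; each number in a solvent rests on single points at the gas-phase geometries and is set against the gas phase; 0.5 kcal/mol or less counts as about the same. The calculation finds a barrier of 5.1 kcal/mol in the gas phase for the passage of Si9 from O5 to O3. In the conductor-like model acetonitrile lowers the barrier by 0.5 kcal/mol and toluene lowers it by 0.3 kcal/mol: both count as about the same as in the gas phase. In SMD acetonitrile lowers the barrier by 0.7 kcal/mol and toluene lowers it by 0.3 kcal/mol: the second counts as about the same as in the gas phase. Which of the two continuum models is used, the conductor-like one or SMD, moves the barrier by no more than 0.5 kcal/mol for either solvent. Si9 keeps its hydrogen and its two methyl groups in this step. Charges are IAO charges. The labelled atoms are O3, C4, C8, C2, O5 and Si9 as drawn: O3-Si9 forms, O5-Si9 breaks, C4-C8 rises to a double bond, C2-O5 rises to a double bond, O3-C4 drops to a single bond and C8-C2 drops to a single bond. The labelled atoms bear about as much charge, whatever its sign, at the transition state as at the reactant end of the path. In every 100 steps computed alike whose labelled atoms bear about as much charge, signs aside, at the transition state, acetonitrile in the conductor-like model lowers the barrier in 54, raises it in 13 and leaves it about the same in 33: this step belongs to the 33 with about the same barrier; in SMD acetonitrile lowers this step's barrier.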